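`c1coc([C:1](=[O:2])[SiH3:6])n1>>c1coc([C:1][O:2][SiH3:6])n1`

`N#CC[C:1](=[O:2])[SiH3:6]>>N#CC[C:1][O:2][SiH3:6]`

The two reactions drawn here belong to one class: read from left to right, each is a 1,2-shift of silicon from carbon to oxygen in an acylsilane.

One change separates the two structures: the group on C1. The oxazol-2-yl member has a five-membered ring there, with one oxygen and one nitrogen, bonded to C1 through the ring carbon between those two. The cyanomethyl member has a methylene carbon there, and that carbon bears the cyano group. Everything else is shared: each molecule is an acylsilane, with C1 double-bonded to O2 and single-bonded to Si6, and Si6 carries three hydrogens. Same bond changes in both: Si6-O2 forms, Si6-C1 breaks, and C1-O2 drops to a single bond. Note for later: the varied group sits directly on C1, which loses its bond to Si6, and its own bond to C1 stays in place as drawn. Both products are siloxycarbenes: O2 bridges C1 and Si6, and C1 holds just two bonds, one to O2 and one to the varied group.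

Two barriers that lie 1.0 kcal/mol or less apart count as too close to call; the numbers compared are electronic energies in the gas phase; no structure is optimised anew for either level: the geometries are those of B3LYP-D3(BJ)/def2-SVP; either member's barrier starts from the reactant at its lowest located minimum.

For the oxazol-2-yl member the barrier at B3LYP-D3(BJ)/def2-SVP is 39.4 kcal/mol, for the cyanomethyl member it is 39.0 kcal/mol, a gap of 0.4 kcal/mol: too close to call.

The oxazol-2-yl member's barrier stands at 33.5 kcal/mol and the cyanomethyl member's at 32.2 kcal/mol at ωB97M-V/def2-TZVP: the two lie 1.3 kcal/mol apart, and the cyanomethyl member has the lower barrier.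

Going from B3LYP-D3(BJ)/def2-SVP to ωB97M-V/def2-TZVP, the barrier of the oxazol-2-yl member moves by -5.9 kcal/mol, that of the cyanomethyl member by -6.8 kcal/mol; the cyanomethyl member's barrier less the oxazol-2-yl member's makes a gap of -0.4 kcal/mol before the change and of -1.3 kcal/mol after, a move of 0.9 kcal/mol.

For the 98 pairs counted in this class, which 80 reactions make up, a barrier's move has a median size of 6.8 kcal/mol, a gap's move one of 0.5 kcal/mol, and eight of ten gaps move by no more than 1.0 kcal/mol; among the 60 pairs with a called gap at B3LYP-D3(BJ)/def2-SVP the order is the same at ωB97M-V/def2-TZVP for 54, the other way round for none and too close to call for 6; this pair is one of those counted.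

For a further pair of this class, what the gap is at B3LYP-D3(BJ)/def2-SVP serves as the estimate at ωB97M-V/def2-TZVP, and 1.0 kcal/mol is what eight of ten keep within; a single barrier is another matter: its median move, 6.8 kcal/mol, is at least twice the gap's, 0.5 kcal/mol; the 1.0 kcal/mol comes from the spread of the gaps' moves and holds nothing of the error of either level.

The gap of this pair moves by 0.9 kcal/mol, which lies within the 1.0 kcal/mol of eight in ten; at B3LYP-D3(BJ)/def2-SVP the two are too close to call; at ωB97M-V/def2-TZVP the cyanomethyl member has the lower barrier.

How often such an estimate holds was counted on some computed cases of the class; for further cases it may hold less often.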